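`C/[N+:4]([O-:9])=[CH:3]/c1ccc(Cl)cc1.FC(F)(F)[C:5]#[CH:6]`

At the saddle point the reacting atoms C3, N4, O9, C5 and C6 form a ring of five atoms. Three of them come from `C/[N+:4]([O-:9])=[CH:3]/c1ccc(Cl)cc1`, in which C3 is drawn with a double bond to N4, N4 carries a formal positive charge and a methyl group, and O9 carries the formal negative charge. C3 also bears one hydrogen and the chlorophenyl ring. The other two atoms come from `FC(F)(F)[C:5]#[CH:6]`, where C5 holds the trifluoromethyl group and C6 is the terminal carbon with its single hydrogen. Joining the two ends of the first molecule to the two alkyne carbons gives `C[N:4]1[O:9][C:5](C(F)(F)F)=[CH:6][C@@H:3]1c1ccc(Cl)cc1`. Two bonds form: C3-C6 is a new bond between carbon atoms, and O9-C5 is a new bond that places the oxygen on the carbon bearing the trifluoromethyl group. Within the two molecules, C3-N4 drops to a single bond, and the triple bond between C6 and C5 is drawn as a double bond in the product. The formal charges on N4 and O9 are gone in the product, and C3 has become a stereocentre with four different neighbours.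

The structures say which bonds change, but they give no height for the pass between the two sides. How high is the barrier of this step, and how does the number depend on the level at which the energy is evaluated? The saddle point and the minima on both sides were optimised at B3LYP-D3(BJ)/def2-SVP in the gas phase, and each other level is a single point on those structures. For the energies one convention applies: barriers are counted from the separated molecules; unless something else is named they are given in electronic energy, in the gas phase, at B3LYP-D3(BJ)/def2-SVP.

At the geometry's own level the cycloaddition has a 7.0 kcal/mol barrier in electronic energy above the separated molecules at B3LYP-D3(BJ)/def2-SVP in the gas phase. Keeping the basis set and changing the functional, the single points yield an 8.9 kcal/mol barrier in electronic energy above the separated molecules at ωB97X-D/def2-SVP//B3LYP-D3(BJ)/def2-SVP in the gas phase. The same functional with the triple-zeta basis set gives a 14.3 kcal/mol barrier in electronic energy above the separated molecules at ωB97X-D/def2-TZVP//B3LYP-D3(BJ)/def2-SVP in the gas phase. The remaining level, also with the triple-zeta basis set, returns a 10.9 kcal/mol barrier in electronic energy above the separated molecules at ωB97M-V/def2-TZVP//B3LYP-D3(BJ)/def2-SVP in the gas phase.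

What is the energy of the ring closure as a whole? The optimisation level has a reaction energy of -47.4 kcal/mol in electronic energy between the separate, relaxed molecules of the two sides at B3LYP-D3(BJ)/def2-SVP in the gas phase. In the same order of levels there follow a reaction energy of -54.1 kcal/mol in electronic energy between the separate, relaxed molecules of the two sides at ωB97X-D/def2-SVP//B3LYP-D3(BJ)/def2-SVP in the gas phase, then a reaction energy of -47.5 kcal/mol in electronic energy between the separate, relaxed molecules of the two sides at ωB97X-D/def2-TZVP//B3LYP-D3(BJ)/def2-SVP in the gas phase. The last of the four comes to a reaction energy of -50.2 kcal/mol in electronic energy between the separate, relaxed molecules of the two sides at ωB97M-V/def2-TZVP//B3LYP-D3(BJ)/def2-SVP in the gas phase.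

How far does each barrier stand from that of the geometry's own level? Set against B3LYP-D3(BJ)/def2-SVP, ωB97X-D/def2-SVP//B3LYP-D3(BJ)/def2-SVP raises the barrier, counted from the separated molecules, by 1.9 kcal/mol, both in electronic energy in the gas phase. Set against B3LYP-D3(BJ)/def2-SVP, ωB97X-D/def2-TZVP//B3LYP-D3(BJ)/def2-SVP raises the barrier, counted from the separated molecules, by 7.3 kcal/mol, both in electronic energy in the gas phase. Set against B3LYP-D3(BJ)/def2-SVP, ωB97M-V/def2-TZVP//B3LYP-D3(BJ)/def2-SVP raises the barrier, counted from the separated molecules, by 3.9 kcal/mol, both in electronic energy in the gas phase.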